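How far along its path does the saddle point of this step lie, and does this step go with the others of its class?

Let us start at the reactant end of the path, where both molecules still have every bond as drawn on the left of this scheme: `CC(C)/[CH:2]=[S+:1]/[O-:7].CC[C:6]#[CH:3]>>CC[C:6]1=[CH:3][O:7][S:1][C@H:2]1C(C)C`. The step drawn here, read from left to right, is a 1,3-dipolar cycloaddition of a sulfine (a thiocarbonyl oxide) to an alkyne.

Take the sulfine `CC(C)/[CH:2]=[S+:1]/[O-:7]`. Its reacting atoms run C2, S1, O7. C2 bears one hydrogen and an isopropyl group, and a double bond joins it to S1. S1 carries a formal plus charge. O7, bound to S1 by a single bond, carries a formal minus charge.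

The other molecule is the alkyne `[CH:3]#[C:6]CC`. Its triple bond joins C3 and C6. C3 is the terminal carbon and bears a hydrogen, and C6 bears an ethyl group. The two ends of the triple bond therefore differ as drawn: one carries a hydrogen, the other a carbon chain.

Now read across to the right. Two bonds form, and none breaks. C2-C6 joins the isopropyl-bearing carbon of the sulfine to the ethyl-bearing carbon of the alkyne, and O7-C3 joins the oxygen to the terminal carbon. C2-S1 drops to a single bond. C6-C3, triple in the alkyne, is a double bond in the product. S1 and O7 are joined by a single bond on both sides of the scheme as drawn, and the formal charges on these two atoms are absent from the product.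

Every atom of the two molecules ends up in the one product, `CC[C:6]1=[CH:3][O:7][S:1][C@H:2]1C(C)C`, a ring that runs C2, C6, C3, O7, S1 and back to C2. In that ring C3 keeps its hydrogen and C6 its ethyl group. C2 keeps its hydrogen and its isopropyl group, and it is a stereocentre as drawn. S1 is bonded to C2 and O7, each by a single bond.

At the saddle point the reacting atoms form a ring of five atoms: S1, O7, C3, C6 and C2. How far have C2-C6 and O7-C3 come when the path reaches that point, and how does this step stand beside the others of its class?

Energies are electronic, at B3LYP-D3(BJ)/def2-SVP in the gas phase, counted from the complex of the two partners; how far a bond has come means the share made of its change in Wiberg bond order between the path's two ends. This step's barrier is 19.2 kcal/mol and its reaction energy -58.1 kcal/mol. The saddle point has C2-C6 at 2.26 Å (bond order 0.33) and O7-C3 at 2.11 Å (bond order 0.32). 31%: so far, on the mean, the two forming bonds have come at the saddle point; over 405 steps of the class, computed alike, the median is 30%, and the middle eight tenths run from 28% to 31%: this step lies at the upper edge of that span. Cut in two at their median reaction energy, -57.5 kcal/mol, these steps part so: the more downhill half has its saddle points at a median of 29%, the other half at 30%: in this class the two halves do not part clearly; this step is of the more downhill half. Three classes, computed alike and ordered by their median reaction energies, each with that median and, behind it, the median of how far the bonds have come at its saddle points: this step's own class, 405 steps: -57.5 kcal/mol, 30%; 165 steps of the kind a hetero-Diels-Alder reaction of a heterodiene with an alkene: -29.0 kcal/mol, 35%; 67 steps of the kind a [1,7]-sigmatropic hydrogen shift: -3.7 kcal/mol, 49%. A basis as small as def2-SVP describes oxidised sulfur poorly. With the geometries unchanged, a better level, ωB97M-V/def2-TZVP, gives this step a barrier of 26.8 kcal/mol and a reaction energy of -48.1 kcal/mol. At ωB97M-V/def2-TZVP the median reaction energy for this step's class would be about -50 kcal/mol in place of -57.5 kcal/mol.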